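`[Rh+2:2]<-1<-2<-3<-4(<-[c]5(C)[c]4(C)[c]3([c-]2(C)[c]15C)C)(<-[n:5]1c(cccc1)-c1c(N[C@H](C(C)(C)C)C)nc2c(c([nH]cc2)=O)[cH:3]1)[O:4]C(=[O:1])C(C)(C)C`

My organic partner is a fused pyridine and pyridone, and it sits on Rh2 through N5 of its pyridyl arm. Here is the step. `[Rh+2:2]<-1<-2<-3<-4(<-[c]5(C)[c]4(C)[c]3([c-]2(C)[c]15C)C)(<-[n:5]1c(cccc1)-c1c(N[C@H](C(C)(C)C)C)nc2c(c([nH]cc2)=O)[cH:3]1)[O:4]C(=[O:1])C(C)(C)C>>[Rh+2:2]<-1<-2<-3<-45(<-[c]6(C)[c]4([c]1([c]3([c-]62C)C)C)C)(<-[n:5]1ccccc1-c1[c:3]5c2c(=O)[nH]ccc2nc1N[C@@H](C)C(C)(C)C)<-[O:4]=C(C(C)(C)C)[OH:1]` In the starting complex Rh2 holds pentamethylcyclopentadienyl and pivalate. I read the pivalate on Rh2 through O4, with O1 unattached. It is not drawn, but at the start C3 is in contact with Rh2. C3 carries H3 and lies between the pyridyl-bearing carbon and the fused pyridone. What happens here is a carbon-hydrogen cleavage at rhodium in which a bound carboxylate takes the hydrogen. As drawn, Rh2-C3 and H3-O1 form, and C3-H3 breaks. I hold that picture and turn to the method. A neural network potential named OrbMol v2 supplied both geometries and energies.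

The forecaster saw the drawing, the type of step and a note on the start, and no number. It reasoned that the donating methylated ring kept the metal electron-rich while the cationic unit stayed electrophilic, and that O1 could swing back toward H3 in one concerted transfer. Contact between C3 and Rh2 at the start, it thought, had already paid much of the approach cost, and pivalate was a good base, which pointed to a moderate barrier. Against that it weighed C3 on an electron-poor ring, crowded by the pyridyl-bearing carbon and the peri carbonyl of the pyridone, and the amine substituent pushed against the pyridine as the biaryl flattened, and these raised its estimate somewhat. It pictured a fairly central saddle, with Rh2-C3 almost formed and C3-H3 well stretched. For the energy of the step it set a strong rhodium-aryl bond and a neutral acid held through O4 against the lost carboxylate donor and the ring strain. A hydrogen bond from O1-H3 to the pyridone carbonyl helped a little, and it judged the step about level, a touch uphill.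

Now the calculation. Rh2-C3 is 2.63 Å in the reactant form, 2.24 Å at the transition state and 2.05 Å in the product form. The forecast of 2.20 Å for Rh2-C3 at the transition state came out 0.04 Å too short. The hydrogen is my next stop. In the reactant form C3-H3 is 1.10 Å, at the saddle point 1.34 Å. The forecast of 1.37 Å for C3-H3 at the saddle turned out 0.03 Å too long. H3-O1 moves from 1.32 Å in the transition state to 0.98 Å in the product form. The angle C3-H3-O1 is 159° at the saddle point. The atoms that hold the metal come last. In the reactant form Rh2-O4 is 2.03 Å, at the transition state 2.09 Å, in the product form 2.16 Å. In the reactant form Rh2-N5 is 2.11 Å, at the saddle point 2.09 Å, in the product form 2.07 Å. The angle N5-Rh2-C3 moves from 76° at the transition state to 78° in the product form. OrbMol v2 imitates ωB97M-V/def2-TZVPD, and a small network taught at this level on like steps corrected its electronic energies. The whole is a singly charged cation, taken without a counterion. The zero is the first minimum, with gas-phase electronic energy. The calculation gives a 6.5 kcal/mol barrier. The barrier rests on one initial conformer. For the barrier the guess came to 14.0 kcal/mol, 7.5 kcal/mol too high. The barrier is counted from the form with a free carboxylate arm, not from the chelate. The electronic energies hold no zero-point energy, while a hydrogen moves in this step. Now the end of the step. The second minimum sits 10.0 kcal/mol below the first. That leaves 16.5 kcal/mol for the reverse step. The forecast of 1.5 kcal/mol for end minus start lay 11.5 kcal/mol too high.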